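Start with the groups next to the metal, and read them off this step: `C[C:3](c1cc(C2CCCCC2)ccc1C1CCCCC1)=[O:5].[IrH+:6]<-1<-2<-3<-4<-5([O:2]CC[NH:4]5C)<-[c]5(C)[c-]1([c]4(C)[c]3(C)[c]52C)C>>C[C@@H:3](c1cc(C2CCCCC2)ccc1C1CCCCC1)[OH:5].[Ir+:6]1<-2<-3<-4<-5(<-[c]6([c]5([c]2([c]4(C)[c-]36C)C)C)C)[O:2]CC[N:4]1C`. What sits on the metal before anything moves? At the start Ir6 carries pentamethylcyclopentadienyl and an amino alkoxide. H6 is bonded to Ir6 as well, and H4 to N4, which also carries a methyl group. The partner is a ketone: C3 carries a methyl group, O5 and an aromatic ring with cyclohexyl groups. The charges drawn on the metal and on its ring cancel, and the complex is neutral. How do the partners lie? At the start and at the end the two molecules form a single complex. What kind of step is this? The drawing shows a transfer of two hydrogens, one from iridium and one from nitrogen, to a carbonyl group. As drawn, C3-H6 and O5-H4 form while Ir6-H6 and N4-H4 break. A neural network potential named OrbMol v2 supplied energies and coordinates. The aromatic ring on C3 faces the ring ligand of Ir6, and the opposite arrangement was not computed.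

The forecaster saw the drawing, the kind of step, the method and a note on the starting form, but no number. The forecaster reasoned that the ring ligand and O2 made the hydride on Ir6 rich in electrons, while the acidic N4-H4 let the ketone dock outside the coordination sphere, with O5 hydrogen-bonded to H4 and C3 beneath H6. It pictured a single concerted step, with the hydride leading and H4 still largely on N4 in the transition structure. It expected a modest barrier from a starting minimum that already held the hydrogen bond. It judged that the ortho cyclohexyl group, by twisting the carbonyl, made C3 more electrophilic but added crowding against the methyl groups of the ring ligand. On the product side, the forecaster set the new carbon-hydrogen bond and the alcohol against the lost hydride, counted the donation from N4 to the metal, and judged the step almost thermoneutral and a little uphill. From that balance it expected a fairly central saddle point, with the hydride well on its way.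

What does the calculation find at the top of the climb? The hydride still bridges metal and carbon at the transition state, nearer to carbon, while the proton is on the move. Ir6-H6 runs from 1.60 Å before the step to 1.94 Å in the transition state, and N4-H4 moves from 1.02 Å before the step to 1.19 Å at the saddle point. C3-H6 runs from 1.22 Å at the transition state to 1.10 Å after the step, and O5-H4 is 0.98 Å after the step. The saddle-point length of O5-H4 is left out, as the method fixes it less well. O5-C3 passes from 1.22 Å before the step to 1.34 Å at the saddle and to 1.41 Å after the step. The angle Ir6-H6-C3 measures 151° in the transition structure, and the angle N4-H4-O5 measures 170° at the saddle point. At the saddle point Ir6-N4 reads 2.10 Å; it is 2.15 Å before the step and 1.92 Å after the step. Ir6-O2 moves from 2.07 Å through 2.01 Å in the transition state to 2.02 Å. And the forecast for the moving hydride? On C3-H6 at the saddle point the forecaster gave 1.60 Å, which is 0.38 Å too long, and for Ir6-H6 in the transition structure the guess was 1.72 Å, 0.22 Å too short.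

Now turn to the energies. OrbMol v2 imitates ωB97M-V/def2-TZVPD, and a small network trained at this level on like steps corrected its electronic energies. The electronic energies contain no zero-point energy, while a hydrogen moves in this step. The scale is gas-phase electronic energy, from the first minimum. The step takes a climb of 23.2 kcal/mol to the saddle point. The barrier is counted from one conformer and arrangement of the partners, and a lower one is not ruled out. The guess of 10.0 kcal/mol for the barrier turned out 13.2 kcal/mol too low. Where does the step end? The end lies 3.3 kcal/mol below the start, and the end faces a barrier that comes to 26.5 kcal/mol for the way back. The guess for the end minus the start, 2.0 kcal/mol, came out 5.3 kcal/mol too high.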